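New bonds to account for in `CC[N+:8](=[CH2:4])[O-:5].c1cc(C[C:1]#[CH:9])co1>>CC[N:8]1[CH2:4][C:1](Cc2ccoc2)=[CH:9][O:5]1`: C4-C1 and O5-C9, and no bond breaks. The step drawn here, read from left to right, is a 1,3-dipolar cycloaddition of a nitrone to an alkyne. The left side has two molecules. The nitrone is a chain of three reacting atoms: C4, a methylene end, is double-bonded to N8, and N8 is single-bonded to O5. N8 bears the formal plus charge and an ethyl group; O5 bears the formal minus charge. The alkyne has its triple bond between C1 and C9. C9 is the terminal carbon and carries one hydrogen. C1 carries a methylene linker, which runs to a furan ring at a ring carbon with no bond to the ring oxygen. The right side is one molecule, with a new five-membered ring made of N8, C4, C1, C9 and O5. It has no formal charges on N8 or O5. C4-N8 drops to a single bond. C1-C9 is a double bond in the product, the one double bond of the new ring. The energies are electronic, in the gas phase; each reaction energy is taken between the separate, relaxed molecules of the two sides; one set of geometries, optimised at B3LYP-D3(BJ)/def2-SVP, serves both levels. This step's reaction energy reads -50.8 kcal/mol at B3LYP-D3(BJ)/def2-SVP and -42.8 kcal/mol at B3LYP-D3(BJ)/def2-TZVP; that is a shift of +8.0 kcal/mol. Over 416 counted steps of this class, the shift has its median at +7.6 kcal/mol; +6.4 kcal/mol to +8.9 kcal/mol holds eight of ten; this step is among those counted and lies inside that span. Given a further step of the class, the estimate of the reaction energy at B3LYP-D3(BJ)/def2-TZVP is the value at B3LYP-D3(BJ)/def2-SVP plus 7.6 kcal/mol, usually to within 1.3 kcal/mol, that span's farthest reach from its median; that margin is on the change of level alone. On this step: -50.8 kcal/mol plus 7.6 kcal/mol gives -43.2 kcal/mol, against -42.8 kcal/mol at B3LYP-D3(BJ)/def2-TZVP, 0.4 kcal/mol away, inside the margin.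

How often such an estimate holds was counted on some computed cases of the class; for further cases it may hold less often.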